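`c1ccc([N+:4](=[CH2:8])[O-:3])cc1.CC/[CH:6]=[CH:7]/C=O`

What happens when these two molecules react, and how high is the barrier of the step?

Start with the ring of atoms in which the bonds change: at the transition state the reacting atoms O3, N4, C8, C7 and C6 form a ring of five atoms, and the reaction as drawn is `c1ccc([N+:4](=[CH2:8])[O-:3])cc1.CC/[CH:6]=[CH:7]/C=O>>CC[C@@H:6]1[O:3][N:4](c2ccccc2)[CH2:8][C@H:7]1C=O`.

Read the left side atom by atom. In one reactant, C8 is a methylene end joined by a double bond to N4. N4 also carries a phenyl group and a single bond to O3. As drawn, N4 bears a formal plus charge and O3 a formal minus charge. C8, N4 and O3 thus make a chain of three atoms, with C8 and O3 as its two ends. In the other reactant, C6 and C7 share a double bond; C6 carries an ethyl group and C7 carries an aldehyde group.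

Now look at what has to happen. The chain offers two ends and the double bond offers two carbons, so two pairings are open. The drawn product settles which one this step takes: C8 is bonded to C7, the carbon with the aldehyde group, and O3 is bonded to C6, the carbon with the ethyl group. Two bonds form, C8-C7 and O3-C6, and nothing breaks as drawn. C8-N4 drops to a single bond, and so does C7-C6. The phenyl group stays on N4, the ethyl group on C6 and the aldehyde group on C7. The formal charges on N4 and O3 are gone in the product, where both atoms are neutral as drawn. Walk round the product and you pass O3, N4, C8, C7 and C6, then return to O3 through the new O3-C6 bond. C6 and C7 are stereocentres in the product, and the drawing fixes the configuration of each. All of this happens in the same step, and its transition state is endo, with the aldehyde's carbonyl group s-cis to the reacting C7-C6 double bond.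

How high is the barrier of that step, then?

Each number in a solvent rests on single points at the gas-phase geometries, in electronic energy at B3LYP-D3(BJ)/def2-SVP, and is set against the gas phase; the barrier is counted from the complex of the two partners; up to 0.5 kcal/mol counts as about the same. The calculation gives this step a barrier of 7.0 kcal/mol in the gas phase. In the conductor-like model acetonitrile lowers the barrier by 0.2 kcal/mol and toluene lowers it by 0.1 kcal/mol: both count as about the same as in the gas phase. In SMD acetonitrile lowers the barrier by 0.3 kcal/mol and toluene raises it by 0.1 kcal/mol: both count as about the same as in the gas phase. The conductor-like model and SMD lie within 0.5 kcal/mol of each other in the barrier, for each solvent. By charge is meant the IAO charge. The labelled atoms are O3, N4 and C8 of the phenyl-bearing reactant and C6 and C7 of the aldehyde, and at them C8-C7 and O3-C6 form while C8-N4 and C7-C6 each drops to a single bond. The labelled atoms bear 0.26 e less charge, whatever its sign, at the transition state than at the reactant end of the path. Of every 100 steps computed alike whose labelled atoms bear over 0.10 e less charge, signs aside, at the transition state, acetonitrile in the conductor-like model lowers the barrier in 31, leaves it about the same in 36 and raises it in 33: this step is one of the 36 with about the same barrier; in SMD acetonitrile leaves this step's barrier about the same.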